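On seeing the structures, the forecaster thought of a ring closure in which a four-carbon unit adds across one carbon-carbon double bond. The drawn structures fix the bookkeeping. Partner A is `[CH2:4]=[CH:3][C:2](=[CH2:1])C1CC1`, which bears C1, C2, C3 and C4, and partner B is `[CH2:9]=[C:5](Cl)C=O`, which bears C5 and C9. A cyclopropyl ring stands on C2, and C5 bears both a chlorine atom and a formyl group, whereas C9 is a plain methylene end. Two new bonds, C1-C9 and C4-C5, are needed to reach the product `O=C[C@]1(Cl)CC=C(C2CC2)CC1`, whose new ring has six members. At the transition state the reacting atoms form a ring of six atoms, in the exo arrangement, with the formyl group s-cis to the C5-C9 double bond.

The forecaster reasoned that the cyclopropyl group would feed electron density into the four-carbon unit. It reasoned that chlorine and the formyl group would leave the other double bond poor in electrons. Such a pairing was expected to bring the barrier beneath that of an unsubstituted pair. The forecaster argued that the group on C2 should make C1 the most nucleophilic terminus, and that C9 should be the most electrophilic carbon of its partner. The contact between these two atoms was therefore expected to be the shorter one at the saddle point. The other contact was expected to remain longer, since the approach there would be to a carbon bearing two substituents. The forecaster assumed that the making of two single bonds and a ring would release much energy. From this it inferred that the transition state should come early, with long forming bonds and a geometry close to that of the reactants.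

The geometry of the optimised saddle point comes up at this stage. For the contact at the substituted carbon, the optimised structure has a C4-C5 distance of 2.76 Å at the transition state. The forecast of 2.62 Å for C4-C5 was 0.14 Å too short, which counts as a hit. At the methylene end the saddle point shows a C1-C9 distance of 2.00 Å. On this second contact, the forecast of 2.12 Å for C1-C9 was 0.12 Å too long, which counts as a hit. Both contacts end as ordinary single bonds, with a C4-C5 distance of 1.53 Å at the product end of the path and a C1-C9 distance of 1.53 Å.

How far has each bond come at the saddle point? For this question, charges are IAO charges and bond orders are Wiberg bond orders in the IAO basis, at B3LYP-D3(BJ)/def2-SVP. In these terms, C4-C5 has made 15% of its change in bond order at the transition state, and C1-C9 has made 49% of its change in bond order. The bonds inside the two partners have shifted as well: the saddle point carries a C3-C2 bond order of 1.26, a C4-C3 bond order of 1.67 and a C2-C1 bond order of 1.39. The double bond of partner B is found with a C5-C9 bond order of 1.41. Electron density has moved between the partners too, in that partner A has given up 0.20 e of charge at the transition state. Over both new bonds, on average the two forming bonds stand at 32% of their change in bond order at the transition state. Regarding the place of the saddle point on the path, the blind forecast that the transition state would be early holds: this is an early transition state.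

The energies remain. Throughout, the level is ωB97M-V/def2-TZVP//B3LYP-D3(BJ)/def2-SVP in the gas phase and the energies are given in electronic energy, unless something else is named; a barrier is counted from the separated molecules. The ring closure comes with a -49.7 kcal/mol reaction energy in electronic energy between the separate, relaxed molecules of the two sides at ωB97M-V/def2-TZVP//B3LYP-D3(BJ)/def2-SVP in the gas phase. At the level of the geometry the height can be taken apart, and the 15.0 kcal/mol of electronic energy to distort partner A, the 10.0 kcal/mol of electronic energy to distort partner B and the electronic interaction energy of -19.5 kcal/mol between them add up to the barrier of 5.5 kcal/mol in electronic energy above the separated molecules at B3LYP-D3(BJ)/def2-SVP in the gas phase. A continuum of acetonitrile has been tried as well, and going from the gas phase to the SMD (solvation model based on density) continuum model of acetonitrile at B3LYP-D3(BJ)/def2-SVP, in electronic energy, lowers the barrier, counted from the separated molecules, by 1.9 kcal/mol. The choice of functional and basis set is the remaining variable, and the barrier in electronic energy above the separated molecules in the gas phase, always with the saddle point and the minima on both sides as optimised at B3LYP-D3(BJ)/def2-SVP, comes to 5.5 kcal/mol at B3LYP-D3(BJ)/def2-SVP, 9.1 kcal/mol at B3LYP-D3(BJ)/def2-TZVP, 12.2 kcal/mol at ωB97X-D/6-311+G(d,p), 13.9 kcal/mol at ωB97X-D/def2-TZVP and 14.2 kcal/mol at ωB97M-V/def2-TZVP. As to this height, the blind forecast of 15.5 kcal/mol for the barrier in electronic energy above the separated molecules at ωB97M-V/def2-TZVP//B3LYP-D3(BJ)/def2-SVP in the gas phase was 1.3 kcal/mol too high, which counts as a hit.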